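How high is the barrier for this step? Let us go to the board and draw it: `[Pd:6]<-1([c:4]2ccc(OCc3ccc(Cl)cc3)c(N(C)C)c2)(<-[CH2:1]=[CH2:5]1)(<-[C:2]1N(C)C(=C(N1C)C)C)[Br:3]>>[Pd:6]<-12(<-[C:2]3N(C)C(=C(C)N3C)C)([Br:3])<-[c:4]3([CH2:1][CH2:5]2)[cH]1cc(c(N(C)C)c3)OCc1ccc(cc1)Cl`. The step is an insertion of an alkene into a bond between palladium and an aryl carbon. On Pd6 we read an aryl ring through C4, with a chlorobenzyloxy group and a dimethylamino group on that ring, and the ethene unit C1-C5 held side-on. The structures and energies were computed with OrbMol v2, a neural network potential. We go round the metal again. At the start Pd6 carries a tetramethyl imidazolylidene carbene and bromide. On Pd6, C4 lies opposite Br3 at the start and C5 opposite C2 at the end; rearranged forms were not examined. As drawn, C4-C1 forms, Pd6-C1 breaks and Pd6-C4 loosens.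

The forecaster was given the structures, the type of step, the method and a remark on the start, and no number. The forecaster placed the alkene beside the aryl on a neutral metal and saw no need for any prior rearrangement. It reasoned that the strongly donating carbene weakened the metal's hold on the alkene and raised the ground state somewhat, while a neutral bromide complex left the alkene less activated than a cationic analogue did, and it settled on a moderate barrier above the cationic case. It gave the alkoxy group para to the ipso carbon a little credit for making a better migrating group, and it let the meta amino group and the carbene methyl groups count for little. It judged the exchange of an alkene pi bond and a metal-aryl bond for a carbon-carbon sigma bond and a metal-alkyl bond clearly exothermic, with some stabilisation recovered at the vacant site. For the saddle point it pictured the usual geometry of such an insertion, with the forming bond still fairly long and the metal-aryl bond stretched only modestly, the aryl still bridging to the metal.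

Now we leave that reasoning and write up what the calculation finds, one column of distances for each bond on the board. We begin with the ring carbon and the ethene carbon that meet. C4-C1 goes from 2.75 Å in the starting form to 1.96 Å at the top of the barrier and to 1.52 Å in the final form. The forecast of 1.98 Å for C4-C1 in the transition state came out 0.02 Å too long. Then we stay on the ring carbon and follow it to the metal. In the starting form Pd6-C4 is 2.03 Å, at the top of the barrier 2.11 Å. For Pd6-C4 at the transition state the forecast came to 2.12 Å, 0.01 Å too long. Next on the board comes the ethene carbon that met the ring. At the top of the barrier Pd6-C1 comes to 2.33 Å; it is 2.30 Å in the starting form and 2.75 Å in the final form. The ethene unit itself gets a line, and C5 with it. C5-C1 goes from 1.35 Å in the starting form to 1.43 Å at the top of the barrier and to 1.52 Å in the final form. Pd6-C5 is 2.08 Å at the top of the barrier and 2.04 Å in the final form. The carbene carbon and the bromide take the last lines of the column. Pd6-C2 is 2.06 Å at the top of the barrier, against 1.99 Å in the starting form and 2.11 Å in the final form. At the top of the barrier Pd6-Br3 stands at 2.47 Å; it is 2.53 Å in the starting form and 2.45 Å in the final form. We step back and look at where the ring ends up. The ring that moved stays on Pd6 at the end, side-on through C4 and its neighbour.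

Then we move from the distances to the energy ladder beside them. OrbMol v2 approximates ωB97M-V/def2-TZVPD, and a small network taught at that level on like steps corrected its electronic energies. We mark the bottom rung at the left of the board. The zero is the starting form, in gas-phase electronic energy. We write down a barrier that comes to 14.9 kcal/mol. The path started from a single initial conformer. On the barrier the forecaster gave 17.0 kcal/mol, which is 2.1 kcal/mol too high. At the start the alkene already lies in the plane of the other ligands, and the cost of turning it from an upright form is not counted. The end lies 8.4 kcal/mol below the start. The guess of -12.0 kcal/mol for the end minus the start came out 3.6 kcal/mol too low. At the far end of the ladder we write a barrier of 23.3 kcal/mol for the way back.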